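`Brc1ccc([C:6]([CH:8]=[C:5]=[O:9])=[O:3])cc1.FC(F)(F)[CH:10]=[O:4]`

Two bonds have to be made, O3-C10 and C5-O4, and none has to be broken outright, in this reaction: `Brc1ccc([C:6]([CH:8]=[C:5]=[O:9])=[O:3])cc1.FC(F)(F)[CH:10]=[O:4]>>FC(F)(F)[C@@H:10]1[O:3][C:6](c2ccc(Br)cc2)=[CH:8][C:5](=[O:9])[O:4]1`. The step drawn here, read from left to right, is a [4+2] cycloaddition of an alpha-oxoketene with a carbonyl compound to a 1,3-dioxin-4-one.

The ketene, `[O:9]=[C:5]=[CH:8][C:6](=[O:3])c1ccc(Br)cc1`, carries its reacting atoms in one open chain. O3 is the ketone oxygen, double-bonded to C6. C6 also bears a para-bromophenyl ring and is joined by a single bond to C8. C8 bears one hydrogen and is double-bonded to C5, and C5 is double-bonded in turn to O9, which completes the ketene. The other molecule, `[O:4]=[CH:10]C(F)(F)F`, is trifluoroacetaldehyde: C10 bears one hydrogen and the trifluoromethyl group and is double-bonded to O4.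

The chain of O3, C6, C8 and C5 supplies four atoms, and C10 and O4 supply two. The ketone oxygen O3 bonds to the aldehyde carbon C10, and the ketene carbon C5 bonds to the aldehyde oxygen O4. Along the way O3-C6 drops to a single bond, C8-C5 drops to a single bond, C10-O4 drops to a single bond, and C6-C8 rises to a double bond. No hydrogen changes its carbon, and the bromine and the three fluorines stand outside every bond that changes.

The product, `[O:9]=[C:5]1[CH:8]=[C:6](c2ccc(Br)cc2)[O:3][C@@H:10](C(F)(F)F)[O:4]1`, holds a new six-membered ring of O3, C6, C8, C5, O4 and C10. C10 now bears two ring oxygens, its hydrogen and the trifluoromethyl group, and it is drawn as a stereocentre. C5 is the carbonyl carbon of a ring ester, with O9 outside the ring.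

On geometries from B3LYP-D3(BJ)/def2-SVP throughout: electronic energies in the gas phase, with barriers from the complex of the two partners. From the separated molecules this step's barrier at B3LYP-D3(BJ)/def2-SVP reads -3.3 kcal/mol: the minus sign means that the saddle point lies below them; they first bind to a complex 10.0 kcal/mol below them, and from that complex the barriers here are counted. The depth of the complex is no sharp number here: in a double-zeta basis close partners borrow each other's basis functions, and that lowers both the complex and the transition state by a few kcal/mol against the separated molecules. +3.2 kcal/mol: by so much this step's barrier moves from B3LYP-D3(BJ)/def2-SVP, 6.7 kcal/mol, to ωB97M-V/def2-TZVP, 9.9 kcal/mol. Eight of ten of the 248 steps of its class computed alike show a move between +2.1 kcal/mol and +3.8 kcal/mol, with a median of +3.2 kcal/mol: this step lies inside that span. What to allow for on a next step of this class computed alike: 1.1 kcal/mol around the barrier at B3LYP-D3(BJ)/def2-SVP with the class's median added, as in eight of ten or more of these steps. On this step itself 6.7 kcal/mol with the median added gives 9.9 kcal/mol, 0.0 kcal/mol from the 9.9 kcal/mol at ωB97M-V/def2-TZVP: within that allowance; taken as it is, the barrier at B3LYP-D3(BJ)/def2-SVP misses that at ωB97M-V/def2-TZVP by 3.2 kcal/mol; this step is one of the 248 steps counted.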